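As drawn, the nitrile oxide `Fc1ccccc1[C:6]#[N+:2][O-:8]` carries an aryl ring on C6, with a fluorine on the ring carbon next to the point of attachment. The cyclopropene `C[C:3]1=[CH:1]C1` bears a methyl group on C3 and a hydrogen on C1, and both atoms lie in a ring of three carbons. In the product `C[C@:3]12C[C@H:1]1[O:8][N:2]=[C:6]2c1ccccc1F` the bonds C6-C3 and O8-C1 are new bonds. At the transition state the reacting atoms form a ring of five.

From the structures the forecaster expected the three-membered ring to release much of its stored energy once C3 and C1 became tetrahedral. The forecaster reasoned that the reaction energy should therefore exceed that of an addition to an ordinary alkene, and it thought that the cyclopropane kept in the product would take part of this back. The barrier was expected to be low, since the forecaster thought that only the bending of the linear dipole, some loss of conjugation and the methyl group beside the forming bond would cost energy.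

A word on convention: energies are given in electronic energy at ωB97M-V/def2-TZVP//B3LYP-D3(BJ)/def2-SVP in the gas phase, unless something else is named, and a barrier is counted from the separated molecules. For the saddle point the calculation gives a barrier of 11.8 kcal/mol in electronic energy above the separated molecules at ωB97M-V/def2-TZVP//B3LYP-D3(BJ)/def2-SVP in the gas phase. On the height of the climb, the blind forecast of 8.0 kcal/mol for the barrier in electronic energy above the separated molecules at ωB97M-V/def2-TZVP//B3LYP-D3(BJ)/def2-SVP in the gas phase was 3.8 kcal/mol too low. The overall change is a reaction energy of -73.3 kcal/mol in electronic energy between the separate, relaxed molecules of the two sides at ωB97M-V/def2-TZVP//B3LYP-D3(BJ)/def2-SVP in the gas phase. The blind forecast of -66.0 kcal/mol for the reaction energy in electronic energy between the separate, relaxed molecules of the two sides at ωB97M-V/def2-TZVP//B3LYP-D3(BJ)/def2-SVP in the gas phase was 7.3 kcal/mol too high.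

The same saddle point can be quoted in other kinds of energy. With vibrations included at their lowest level, going from electronic energy to electronic energy with zero-point energy at B3LYP-D3(BJ)/def2-SVP in the gas phase moves the barrier, counted from the separated molecules, by 0.7 kcal/mol, which counts as about the same. One step on, going from electronic energy to enthalpy at B3LYP-D3(BJ)/def2-SVP in the gas phase moves the barrier, counted from the separated molecules, by 0.3 kcal/mol, which counts as about the same. The free energy of activation is the difference in free energy between the transition state and the chosen starting point, the quantity that enters a rate expression. Here the computed value is a barrier of 25.0 kcal/mol in free energy (harmonic, 1 atm) above the separated molecules at ωB97M-V/def2-TZVP//B3LYP-D3(BJ)/def2-SVP in the gas phase. Treating the low modes differently yields a barrier of 25.7 kcal/mol in free energy (low modes after Grimme, 1 atm) above the separated molecules at ωB97M-V/def2-TZVP//B3LYP-D3(BJ)/def2-SVP in the gas phase. Changing the standard state leads to a barrier of 23.8 kcal/mol in free energy (low modes after Grimme, 1 M) above the separated molecules at ωB97M-V/def2-TZVP//B3LYP-D3(BJ)/def2-SVP in the gas phase.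

There remains the starting point of the count. The two partners form a complex, and from there the optimised structures show a barrier of 15.7 kcal/mol in electronic energy above the complex of the two partners at ωB97M-V/def2-TZVP//B3LYP-D3(BJ)/def2-SVP in the gas phase. At the level of the geometry, counted from the complex of the two partners the barrier in electronic energy at B3LYP-D3(BJ)/def2-SVP in the gas phase is 5.4 kcal/mol higher than counted from the separated molecules. The depth of the complex is no sharp number here: in a double-zeta basis close partners borrow each other's basis functions, and that lowers both the complex and the transition state by a few kcal/mol against the separated molecules.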